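`C[C:8](C)([C:5]#[CH:9])[O:6][S@:7](=O)C(F)F`

Let us begin with the ring of five atoms at the saddle point, the atoms in which the bonds change: C8, O6, S7, C9 and C5, in the step `C[C:8](C)([C:5]#[CH:9])[O:6][S@:7](=O)C(F)F>>C[C:8](C)=[C:5]=[CH:9][S:7](=O)(C(F)F)=[O:6]`.

The step drawn here, read from left to right, is a [2,3] rearrangement of a propargyl sulfinate to an allenyl sulfone.

We can read the two drawn structures atom by atom. On the left, C8 carries two methyl groups and is tied through O6 to the sulfur S7, which also bears a second oxygen and the difluoromethyl group. C8 also holds C5, and C5 is triply bonded to the terminal carbon C9. On the right, C9-S7 forms and C8-O6 breaks. C5-C8 rises to a double bond, and O6-S7 rises to a double bond. C9-C5 is drawn triple on the left and double on the right, so the three carbons now make up an allene, and the sulfur carries two oxygens.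

That much stands on the board without any energy. How high is the saddle point above the reactant? Where does the product lie against the reactant? How far do these numbers differ when we change the level and keep the structures?

The saddle point and the minima on both sides were optimised at B3LYP-D3(BJ)/def2-SVP, and we take that level as our reference. Unless something else is named, an energy here is an electronic energy at B3LYP-D3(BJ)/def2-SVP in the gas phase and a barrier is counted from the reactant at its lowest located minimum. For the climb from the sulfinate, the calculation gives a 29.3 kcal/mol barrier above the reactant at its lowest located minimum, in electronic energy at B3LYP-D3(BJ)/def2-SVP in the gas phase. Across the whole step we write down a reaction energy of -1.8 kcal/mol between the reactant and the product, each at its lowest located minimum, in electronic energy at B3LYP-D3(BJ)/def2-SVP in the gas phase.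

Now we keep those structures and take single points on them. Here the step carries a 36.1 kcal/mol barrier above the reactant at its lowest located minimum, in electronic energy at M06-2X/6-31G(d)//B3LYP-D3(BJ)/def2-SVP in the gas phase. The same single points give a reaction energy of -1.6 kcal/mol between the reactant and the product, each at its lowest located minimum, in electronic energy at M06-2X/6-31G(d)//B3LYP-D3(BJ)/def2-SVP in the gas phase. With B3LYP-D3(BJ)/def2-SVP as the reference, M06-2X/6-31G(d)//B3LYP-D3(BJ)/def2-SVP gives a barrier, counted from the reactant at its lowest located minimum, that is 6.8 kcal/mol higher, in electronic energy in the gas phase.

Then we take one more set of single points on those structures. On these the step has a 30.5 kcal/mol barrier above the reactant at its lowest located minimum, in electronic energy at ωB97M-V/def2-TZVP//B3LYP-D3(BJ)/def2-SVP in the gas phase. For the whole step we note a reaction energy of -12.4 kcal/mol between the reactant and the product, each at its lowest located minimum, in electronic energy at ωB97M-V/def2-TZVP//B3LYP-D3(BJ)/def2-SVP in the gas phase. With B3LYP-D3(BJ)/def2-SVP as the reference, ωB97M-V/def2-TZVP//B3LYP-D3(BJ)/def2-SVP gives a barrier, counted from the reactant at its lowest located minimum, that is 1.2 kcal/mol higher, in electronic energy in the gas phase.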